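The reactant `[CH3:3][C@@:6]1(C(N)=O)[CH2:7]N1` is a three-membered ring made of the quaternary carbon C6, the methylene carbon C7 and a nitrogen atom that carries one hydrogen. C6 bears two groups outside the ring: the methyl carbon C3 and a primary amide group. C7 bears two hydrogens, one of which is H7. The labelled reaction is `NC(=O)[C@@:6]1([CH3:3])N[CH2:7]1>>[CH4:3].NC(=O)[C:6]1=[CH:7]N1`. Read off the drawing, C3-C6 breaks, C7-H7 breaks and C3-H7 forms, which releases methane, `[CH4:3]`. What remains is `NC(=O)[C:6]1=[CH:7]N1`, still a three-membered ring, in which C6-C7 rises to a double bond. The four reacting atoms C3, C6, C7 and H7 form a ring of four atoms at the transition state.

What would one expect from these structures alone? The forecaster reasoned that neither the amide group nor the ring nitrogen could assist a hydrogen shift between two carbons. It reasoned that the unsaturated three-membered product should be very unfavourable, so that the transition state should be late. The forecaster judged that a four-centre loss of an alkane with no polar driving force should rank among the costliest single steps, and that the poor product should add to the cost. On the sequence, the forecaster argued that the methyl carbon could swing toward H7 only once its bond to C6 had stretched, so that C3-C6 should change before C3-H7. The forecaster pictured a single transition state crossed in two stages, with the elongation expected to come first and the hydrogen transfer expected to come after it.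

Two conventions are needed to follow the path. On energies, barriers are counted from the minimum at the reactant end of the path; unless something else is named they are given in electronic energy, in the gas phase, at B3LYP-D3(BJ)/def2-SVP. On the electronic descriptors, charges are IAO charges and bond orders are Wiberg bond orders in the IAO basis.

Near the reactant end, the things to look at are the distance from the methyl carbon to H7 and the state of the two bonds that are to be given up: at 3% of the stretch of the path in which the bonds change the electronic energy at B3LYP-D3(BJ)/def2-SVP in the gas phase is 55.3 kcal/mol above the minimum at the reactant end of the path, with C3-H7 at 2.18 Å (bond order 0.00), C7-H7 at 1.11 Å (0.86), C3-C6 at 1.78 Å (0.94).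

The next question is where the top of the path lies. The calculation gives the transition state comes at 44% of the stretch of the path in which the bonds change. For the height of that point the calculation gives a barrier of 126.9 kcal/mol in electronic energy above the minimum at the reactant end of the path at B3LYP-D3(BJ)/def2-SVP in the gas phase. A single-point energy on the same geometry gives a barrier of 127.7 kcal/mol in electronic energy above the minimum at the reactant end of the path at ωB97M-V/def2-TZVP//B3LYP-D3(BJ)/def2-SVP in the gas phase. On the height: the blind forecast of 95.0 kcal/mol for the barrier in electronic energy above the minimum at the reactant end of the path at B3LYP-D3(BJ)/def2-SVP in the gas phase came out 31.9 kcal/mol too low.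

How far has each bond come at the saddle point? The calculation finds that at the transition state, C3-C6 is further along than C3-H7, and that at the transition state, C3-H7 is less advanced than C7-H7. On the position of the saddle point: the blind forecast that the transition state would be late holds: judged by how far the bond changes have come, the transition state is late.

The midpoints of the three bond changes can be placed on the same scale. C7-H7 is half changed at 24% of the stretch of the path in which the bonds change. C3-C6 is half changed at 40% of that stretch. C3-H7 is half changed at 51% of that stretch. On the sequence of C3-C6 and C3-H7: the blind forecast that C3-C6 would change before C3-H7 along the path has the numbers leaning in its favour: they put C3-C6 ahead, though not by enough on every measure for a firm call. On the shape of the path: the forecast that the path would run in two stages does not hold: the path runs in one stage.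

Beyond the saddle point, what remains to inspect is the separation of the methane fragment from the ring near the product end, where at 95% of the stretch of the path in which the bonds change the electronic energy at B3LYP-D3(BJ)/def2-SVP in the gas phase is 97.2 kcal/mol above the minimum at the reactant end of the path, with C3-H7 at 1.09 Å (bond order 0.85), C7-H7 at 2.25 Å (0.00), C3-C6 at 2.36 Å (0.05).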